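The 3-(trifluoromethyl)phenyl member is drawn as `[CH3:1][OH:9].FC(F)[C:3](c1cccc(C(F)(F)F)c1)=[O:7]>>[CH2:1]=[O:9].FC(F)[C@H:3](c1cccc(C(F)(F)F)c1)[OH:7]`, and the cyclopentyl member as `[CH3:1][OH:9].FC(F)[C:3](C1CCCC1)=[O:7]>>[CH2:1]=[O:9].FC(F)[C@@H:3](C1CCCC1)[OH:7]`. Read from left to right, both reactions drawn here are of one class: each is an uncatalysed transfer of two hydrogens from an alcohol to a carbonyl group.

The single change between the two structures is the group on C3. In the 3-(trifluoromethyl)phenyl member this group is a benzene ring, bonded to C3 through one ring carbon, with a trifluoromethyl group two ring bonds away from that carbon, in the meta position. In the cyclopentyl member it is a saturated ring of five carbons, also bonded to C3 through one ring carbon. Either way, the changed group sits directly on C3, a reacting atom. Everything else in the two ketones is the same: C3 is double-bonded to O7 and also carries a difluoromethyl group. The partner in both reactions is methanol, whose C1 bears H1 and whose O9 bears H9. Two bonds form, H1-C3 and H9-O7, and two break, H1-C1 and O9-H9. C1-O9 rises to a double bond, and C3-O7 drops to a single bond. One product in each reaction is formaldehyde. The other is a secondary alcohol in which C3 carries the former H1, the hydroxyl group of O7 and the former H9, the difluoromethyl group and the changed group.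

Each structure is optimised at B3LYP-D3(BJ)/def2-SVP, and the harmonic frequencies are computed on it at the same level; the level B3LYP-D3(BJ)/def2-SVP and the gas phase apply to every barrier here; two barriers that lie 1.0 kcal/mol or less apart count as too close to call; a barrier means, for both members, the height above the separated molecules; a zero-point-corrected energy holds the electronic energy and the zero-point energy of the harmonic vibrations. In electronic energy the calculation gives 21.4 kcal/mol for the 3-(trifluoromethyl)phenyl member and 20.1 kcal/mol for the cyclopentyl member: the cyclopentyl member has the lower barrier, by 1.3 kcal/mol. In the zero-point-corrected energy one finds a barrier of 18.5 kcal/mol for the 3-(trifluoromethyl)phenyl member and of 17.5 kcal/mol for the cyclopentyl member: 1.0 kcal/mol apart, and so too close to call. Between electronic energy and the zero-point-corrected energy the two barriers move by -2.9 kcal/mol (the 3-(trifluoromethyl)phenyl member) and -2.6 kcal/mol (the cyclopentyl member); taken as the cyclopentyl member's barrier less the 3-(trifluoromethyl)phenyl member's, the gap is -1.3 kcal/mol in electronic energy and -1.0 kcal/mol in the zero-point-corrected energy, a move of 0.3 kcal/mol. Over 250 counted pairs, made of 226 reactions of this class, a barrier's move has a median size of 2.5 kcal/mol, a gap's move one of 0.2 kcal/mol, and eight of ten gaps move by no more than 0.3 kcal/mol; of the 136 pairs whose gap is called in electronic energy, the order in the zero-point-corrected energy is the same in 118, the reverse in none and too close to call in 18; this pair is among those counted. As for a further pair of this class, the gap in electronic energy stands for the gap in the zero-point-corrected energy, give or take 0.3 kcal/mol in eight cases of ten; a single barrier is another matter: its median move, 2.5 kcal/mol, is at least twice the gap's, 0.2 kcal/mol; how true the harmonic treatment is lies outside these numbers. This pair's gap moves by 0.3 kcal/mol, within the allowance of 0.3 kcal/mol; the pair's order, called in electronic energy, comes too close to call in the zero-point-corrected energy.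

How often such an estimate holds was counted on some computed cases of the class; for further cases it may hold less often.

On the same geometries the more reliable ωB97M-V/def2-TZVP gives electronic barriers of 30.6 kcal/mol for the 3-(trifluoromethyl)phenyl member and 29.8 kcal/mol for the cyclopentyl member.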